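A: On seeing `[CH2:9]=[CH:7][CH2:8][S:6][C:4](=[CH2:5])C1CCCC1` and `[CH2:8]=[CH:7][CH2:9][CH2:5][C:4](=[S:6])C1CCCC1`, the forecaster thought of a pericyclic shift without intermediates. The atoms are C5, C4, S6, C8, C7 and C9.

B: Read me the drawn changes before we go on.

A: C5-C9 forms. S6-C8 breaks. C4-S6 rises to a double bond, and so does C8-C7. C5-C4 drops to a single bond, and so does C7-C9. The cyclopentyl group stands on C4.

B: What did the forecaster make of that cyclopentyl group?

A: The forecaster reasoned that it would matter little to the bonds being made and broken. To the forecaster, sulfur was the main electronic actor.

B: In what sense?

A: The forecaster argued that the bonds from carbon to sulfur would be long and rather weak. It reasoned that the thiocarbonyl group of the product should be bound less strongly than a carbonyl group. The forecaster concluded that the reaction would be only mildly downhill, so that the transition state should be central.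

B: And the boat shape that was asked about?

A: The forecaster expected the boat to suffer from eclipsing and from an unfavourable interaction across the ring. It reasoned that the barrier should therefore stand above that of a chair.

B: What about the two distances?

A: The forecaster expected the forming carbon-carbon contact to be well stretched. It thought that the breaking bond to sulfur would be longer still, since such a bond should start out long.

B: Good. Now the calculation, geometry to begin with. What shape does the saddle point have?

A: The reacting atoms form a boat-shaped ring of six atoms, and the path has a single stage. The optimised saddle point has C5-C9 at 2.21 Å at the transition state, against C5-C9 at 1.54 Å at the product end of the path.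

B: How does that sit with the distance put forward?

A: The blind forecast of 2.25 Å for C5-C9 at the transition state was 0.04 Å too long, which counts as a hit.

B: Then the bond to sulfur.

A: It starts with S6-C8 at 1.84 Å at the reactant end of the path and reaches S6-C8 at 2.45 Å at the transition state. For this length, the forecast of 2.45 Å for S6-C8 was exactly right, which counts as a hit.

B: Lengths of two different kinds of bond are awkward to set side by side. Are there bond orders?

A: Yes. A word on definitions: the charges are IAO charges and the bond orders are of Wiberg's kind, in the IAO basis, at B3LYP-D3(BJ)/def2-SVP. The two contacts show a bond order of 0.39 for C5-C9 at the transition state and a bond order of 0.40 for S6-C8.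

B: And the four bonds that only change their order?

A: On the sulfur side the calculation finds a bond order of 1.39 for C4-S6 and a bond order of 1.48 for C5-C4. The allyl part carries a bond order of 1.49 for C8-C7 and a bond order of 1.45 for C7-C9.

B: How far along is each contact, in terms of its own change?

A: C5-C9 has made 39% of its change in bond order, and S6-C8 has made 60% of its change in bond order. Put as a comparison, at the transition state, C5-C9 is less advanced than S6-C8. The same analysis yields a synchronicity of 0.79 at the transition state.

B: Does sulfur change its charge?

A: It goes from a charge of 0.12 e on S6 at the reactant end of the path to a charge of -0.08 e on S6 at the transition state.

B: Where, then, does the saddle point lie between the two ends?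

A: On average the two forming and breaking bonds stand at 49% of their change in bond order. On the position, the blind forecast that the transition state would be central holds: the transition state is central.

B: That leaves the energies. What is the convention?

A: This one: unless something else is named, an energy here is an electronic energy at M06-2X/def2-TZVP on geometries from B3LYP-D3(BJ)/def2-SVP in the gas phase, and a barrier is counted from the minimum at the reactant end of the path. The step comes with a reaction energy in electronic energy between the minima at the two ends of the path at M06-2X/def2-TZVP//B3LYP-D3(BJ)/def2-SVP in the gas phase that comes to -3.3 kcal/mol.

B: How high is the climb?

A: The boat saddle point stands for a barrier in electronic energy above the minimum at the reactant end of the path at M06-2X/def2-TZVP//B3LYP-D3(BJ)/def2-SVP in the gas phase that comes to 29.7 kcal/mol. The blind forecast of 27.0 kcal/mol for the barrier in electronic energy above the minimum at the reactant end of the path at M06-2X/def2-TZVP//B3LYP-D3(BJ)/def2-SVP in the gas phase was 2.7 kcal/mol too low.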